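`C[c:9]1[n:1][n:6][cH:7][n:3][n:5]1.O=[N+]([O-])[CH:11]=[CH2:8]`

Let us start with what is drawn on the board. The six-membered ring holds four nitrogens, N1, N6, N3 and N5, and two carbons, C9 and C7. C9 carries the methyl group and C7 carries a hydrogen, and these two carbons face each other across the ring. The partner is a two-carbon alkene: C11 carries the nitro group, and C8 is the methylene end. We write the step out in full: `C[c:9]1[n:1][n:6][cH:7][n:3][n:5]1.O=[N+]([O-])[CH:11]=[CH2:8]>>C[C@:9]12[N:1]=[N:6][C@H:7]([N:3]=[N:5]1)[CH2:8][C@@H:11]2[N+](=O)[O-]`. The step drawn here, read from left to right, is a Diels-Alder reaction of an azine with an alkene.

Now we read the right-hand side. Two bonds form, C9-C11 and C7-C8. The methyl group sits on C9 and the nitro group sits on C11, so the new C9-C11 bond joins the two substituted carbons, and the new C7-C8 bond joins the ring carbon bearing hydrogen to the methylene end. C9 and C7 end up joined by three bridges of two atoms each: N1-N6, N5-N3 and C11-C8. In the drawn product, N1-N6 and N5-N3 gain double-bond character. C9-N1, C9-N5, N6-C7 and N3-C7 each drop to a single bond, and C11-C8 drops to a single bond. The drawn product holds every atom of both partners, so nothing leaves in this step.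

That leaves several things open. Where along the path does the transition state lie? Do C9-C11 and C7-C8 change together or one after the other? How high is the barrier, and where do the two ends of the path stand in energy?

Two conventions go on the board. Unless something else is named, an energy here is an electronic energy at B3LYP-D3(BJ)/def2-SVP in the gas phase, and a barrier is counted from the complex of the two partners. Also, the bond orders are of Wiberg's kind, in the IAO basis.

On the path, the atoms to watch are the two pairs that will become bonded, C9 with C11 and C7 with C8. 3% into the stretch of the path in which the bonds change, the electronic energy at B3LYP-D3(BJ)/def2-SVP in the gas phase stands at 6.4 kcal/mol above the complex of the two partners; C9-C11 is 2.69 Å long (bond order 0.05), C7-C8 is 2.56 Å long (0.07).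

Next we look for the top of the climb. The transition state lies at 51% of the stretch of the path in which the bonds change. Judged by how far the bond changes have come, the transition state is early. How high is that saddle point? The climb comes out as a 17.2 kcal/mol barrier in electronic energy above the complex of the two partners at B3LYP-D3(BJ)/def2-SVP in the gas phase. Beside it stands a 19.6 kcal/mol barrier in electronic energy above the complex of the two partners at ωB97M-V/def2-TZVP//B3LYP-D3(BJ)/def2-SVP in the gas phase.

Now for the two new bonds, taken one at a time. How far along the stretch does each one reach its midpoint? C7-C8 is half changed at 55% of the stretch of the path in which the bonds change. C9-C11 is half changed at 63% of that stretch. And the profile as a whole? The path runs in one stage.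

Past the saddle point, we return to the same two pairs of atoms and read their distances and bond orders again. 77% into the stretch of the path in which the bonds change, the electronic energy at B3LYP-D3(BJ)/def2-SVP in the gas phase stands at 6.8 kcal/mol above the complex of the two partners; C9-C11 is 2.01 Å long (bond order 0.63), C7-C8 is 1.74 Å long (0.78).

At 77% of that stretch the path is not yet at its end: the energy there lies 21.3 kcal/mol above the minimum at the product end of the path. The calculation gives a reaction energy of -14.5 kcal/mol in electronic energy between the minima at the two ends of the path at B3LYP-D3(BJ)/def2-SVP in the gas phase.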